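`C[C:7](C)=[CH:3][CH2:8][O:5][S@:1](=O)C1CC1`

A ring of five atoms, S1, O5, C8, C3 and C7, holds the bond changes at the saddle point of the step `C[C:7](C)=[CH:3][CH2:8][O:5][S@:1](=O)C1CC1>>C[C:7](C)([CH:3]=[CH2:8])[S@@:1](=O)(C1CC1)=[O:5]`. The step drawn here, read from left to right, is a [2,3] rearrangement of an allyl sulfinate to an allyl sulfone. In the reactant, S1 carries O5, a second oxygen and a cyclopropyl ring; O5 is bonded to the methylene carbon C8, C8 to C3, and C3 is double-bonded to C7, which bears two methyl groups. Reading across the arrow, C7-S1 forms and C8-O5 breaks. C3-C8 rises to a double bond, C7-C3 drops to a single bond, and O5-S1 rises to a double bond. In the product, S1 carries both oxygens, the cyclopropyl ring and C7, and C7 carries its two methyl groups and a vinyl group.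

The saddle point and the minima on both sides were optimised at B3LYP-D3(BJ)/def2-SVP, and each other level named below is a single point on those geometries. How high is the barrier of this step, and how far does that number differ from one level to another? What sign does the reaction energy take at each level? The level is B3LYP-D3(BJ)/def2-SVP in the gas phase, the energies are given in electronic energy and a barrier is counted from the reactant at its lowest located minimum, unless something else is named.

Two of the single-point levels keep the basis set of the geometry's own level. For the first of them, from B3LYP-D3(BJ)/def2-SVP to B3LYP/def2-SVP//B3LYP-D3(BJ)/def2-SVP the barrier, counted from the reactant at its lowest located minimum, rises by 3.2 kcal/mol; both barriers are in electronic energy in the gas phase. The second of the two is built on a different functional. Here, from B3LYP-D3(BJ)/def2-SVP to PBE0-D3(BJ)/def2-SVP//B3LYP-D3(BJ)/def2-SVP the barrier, counted from the reactant at its lowest located minimum, rises by 1.9 kcal/mol; both barriers are in electronic energy in the gas phase. Two other levels differ from the geometry's own level in functional and basis set alike. For the first of this pair, from B3LYP-D3(BJ)/def2-SVP to M06-2X/def2-TZVP//B3LYP-D3(BJ)/def2-SVP the barrier, counted from the reactant at its lowest located minimum, rises by 3.3 kcal/mol; both barriers are in electronic energy in the gas phase. For the second, from B3LYP-D3(BJ)/def2-SVP to ωB97M-V/def2-TZVP//B3LYP-D3(BJ)/def2-SVP the barrier, counted from the reactant at its lowest located minimum, rises by 1.5 kcal/mol; both barriers are in electronic energy in the gas phase.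

The barriers themselves come in the same order. The reference value is a barrier of 32.1 kcal/mol at B3LYP-D3(BJ)/def2-SVP in the gas phase, in electronic energy, above the reactant at its lowest located minimum. Next in line stands a barrier of 35.3 kcal/mol at B3LYP/def2-SVP//B3LYP-D3(BJ)/def2-SVP in the gas phase, in electronic energy, above the reactant at its lowest located minimum. After it comes a barrier of 34.0 kcal/mol at PBE0-D3(BJ)/def2-SVP//B3LYP-D3(BJ)/def2-SVP in the gas phase, in electronic energy, above the reactant at its lowest located minimum. Among the levels that also change the basis set, the first has a barrier of 35.4 kcal/mol at M06-2X/def2-TZVP//B3LYP-D3(BJ)/def2-SVP in the gas phase, in electronic energy, above the reactant at its lowest located minimum. Then comes a barrier of 33.6 kcal/mol at ωB97M-V/def2-TZVP//B3LYP-D3(BJ)/def2-SVP in the gas phase, in electronic energy, above the reactant at its lowest located minimum. The sixth level closes the row with a barrier of 33.1 kcal/mol at ωB97X-D/def2-TZVP//B3LYP-D3(BJ)/def2-SVP in the gas phase, in electronic energy, above the reactant at its lowest located minimum.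

Now the energy of the product against the reactant, level by level in the same order. The row opens with a 1.3 kcal/mol reaction energy at B3LYP-D3(BJ)/def2-SVP in the gas phase, in electronic energy, between the reactant and the product, each at its lowest located minimum. Next stands a 6.4 kcal/mol reaction energy at B3LYP/def2-SVP//B3LYP-D3(BJ)/def2-SVP in the gas phase, in electronic energy, between the reactant and the product, each at its lowest located minimum. The third entry is a -2.0 kcal/mol reaction energy at PBE0-D3(BJ)/def2-SVP//B3LYP-D3(BJ)/def2-SVP in the gas phase, in electronic energy, between the reactant and the product, each at its lowest located minimum. The fourth is a -10.4 kcal/mol reaction energy at M06-2X/def2-TZVP//B3LYP-D3(BJ)/def2-SVP in the gas phase, in electronic energy, between the reactant and the product, each at its lowest located minimum. The fifth is a -12.0 kcal/mol reaction energy at ωB97M-V/def2-TZVP//B3LYP-D3(BJ)/def2-SVP in the gas phase, in electronic energy, between the reactant and the product, each at its lowest located minimum. The row ends with a -12.9 kcal/mol reaction energy at ωB97X-D/def2-TZVP//B3LYP-D3(BJ)/def2-SVP in the gas phase, in electronic energy, between the reactant and the product, each at its lowest located minimum.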